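On seeing the two structures, the forecaster thought of a cycloaddition in which the diazo group would add across the alkene's double bond and close the ring through one transition state. What can be read off the drawings is this: in `CC(=O)[CH:3]=[N+:7]=[N-:6].C[C:8](C)=[CH2:9]>>CC(=O)[C@H:3]1[N:7]=[N:6][CH2:9][C:8]1(C)C` the bond C3-C8 forms and the bond N6-C9 forms, and the product holds a ring of five atoms. C3 carries the acetyl group, C8 carries the two methyl groups, and C9 is the methylene end of the alkene. For naming, partner A is `CC(=O)[CH:3]=[N+:7]=[N-:6]`, which bears C3, N6 and N7, and partner B is `[CH2:9]=[C:8](C)C`, which bears C8 and C9.

The forecaster reasoned that the acetyl group would pull electron density from the diazo compound and that the two methyl groups would enrich the alkene. It reasoned that the main orbital interaction would run from the filled orbital of the alkene into the empty orbital of the diazo compound. That orbital was thought to have its main lobe on the diazo carbon, probably mistakenly, since in a diazoketone it lies more on the nitrogens; on that premise the carbon-carbon bond was expected to be the more advanced of the two. Against this, the forecaster argued that the two methyl groups on the attacked carbon would push the molecules apart and that the methylene end would make up part of the difference on the nitrogen side. The two forming bonds were therefore expected to differ somewhat in length, with the carbon-carbon distance expected to be the shorter. For the barrier, the forecaster assumed a cost for bringing two molecules together and for building a bond to a quaternary carbon, while the acetyl group was expected to help. The forecaster pictured both forming bonds as still stretched beyond their final lengths with the ring already assembled, so the transition state was expected to lie midway along the path.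

The calculation locates a saddle point in which the reacting atoms form a ring of five atoms, with the acetyl carbonyl group s-trans to the C3-N7 double bond, and the path has a single stage. Geometry comes before energy here. The optimised saddle point has C3-C8 at 2.28 Å at the transition state; the same contact ends as C3-C8 at 1.55 Å at the product end of the path. On this distance, the blind forecast of 2.25 Å for C3-C8 at the transition state is 0.03 Å shorter than the calculated value and counts as a hit. The other new contact appears as N6-C9 at 2.12 Å, against N6-C9 at 1.48 Å at the product end of the path. The blind forecast of 2.35 Å for N6-C9 at the transition state is 0.23 Å longer than the calculated value. The guess that the carbon-carbon distance would be the shorter does not hold.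

The orbital energies of the two molecules are available as well: the gap from the HOMO of partner A to the LUMO of partner B at B3LYP-D3(BJ)/def2-SVP, 7.4 eV, is larger than the gap from the HOMO of partner B to the LUMO of partner A at B3LYP-D3(BJ)/def2-SVP, 4.5 eV. The flow of charge at the saddle point can be set beside them, once the convention is fixed: bond orders are Wiberg bond orders in the IAO basis and charges are IAO charges, at B3LYP-D3(BJ)/def2-SVP. By that count, partner A has taken up 0.03 e of charge at the transition state.

For the energies, barriers are counted from the complex of the two partners; unless something else is named they are given in free energy (low modes after Grimme, 1 M), in the gas phase, at M06-2X/def2-TZVP//B3LYP-D3(BJ)/def2-SVP. A decomposition in electronic energy splits the climb into the cost of deforming each molecule and what they recover on contact. Here the electronic distortion energy of partner B at B3LYP-D3(BJ)/def2-SVP in the gas phase, 11.3 kcal/mol, is smaller than that of partner A, 26.2 kcal/mol. Set against these costs is an electronic interaction energy of -19.8 kcal/mol between the two distorted partners at the transition state at B3LYP-D3(BJ)/def2-SVP in the gas phase. The resulting height is a barrier of 17.6 kcal/mol in electronic energy above the separated molecules at B3LYP-D3(BJ)/def2-SVP in the gas phase. The step as a whole has a reaction energy in free energy (low modes after Grimme, 1 M) between the minima at the two ends of the path at M06-2X/def2-TZVP//B3LYP-D3(BJ)/def2-SVP in the gas phase that comes to -14.0 kcal/mol. Counted from the complex, the computed profile shows a barrier of 31.8 kcal/mol in free energy (low modes after Grimme, 1 M) above the complex of the two partners at M06-2X/def2-TZVP//B3LYP-D3(BJ)/def2-SVP in the gas phase. With regard to this height, the blind forecast of 25.0 kcal/mol for the barrier in free energy (low modes after Grimme, 1 M) above the complex of the two partners at M06-2X/def2-TZVP//B3LYP-D3(BJ)/def2-SVP in the gas phase lies 6.8 kcal/mol under the calculated value.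

There remains the question of where on the path the saddle point sits. The bond orders there show C3-C8 with a bond order of 0.34 at the transition state and N6-C9 with a bond order of 0.39. Among the bonds that are already present, the analysis finds C8-C9 with a bond order of 1.49 and N7-N6 with a bond order of 2.25. In terms of progress, C3-C8 has covered 35% of the way to its product bond order, and N6-C9 has covered 40% of the way to its product bond order. The calculation also reports a synchronicity of 0.94 at the transition state, and on average the two forming bonds stand at 37% of their change in bond order at the transition state. As to the position of the saddle point, the blind forecast that the transition state would be central does not hold: this is an early transition state.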